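The question is which bonds change between which atoms in this step, and how high the calculation puts its barrier. In the nitrone `CC[N+:1](=[CH2:9])[O-:6]`, N1 bears an ethyl group, is doubly bonded to the methylene carbon C9 and singly bonded to O6; N1 carries the formal positive charge and O6 the formal negative one. In the imine `C[C:5](C)=[N:4]C(F)(F)F`, C5 bears two methyl groups and is doubly bonded to N4, which bears the trifluoromethyl group. The reaction as drawn is `CC[N+:1](=[CH2:9])[O-:6].C[C:5](C)=[N:4]C(F)(F)F>>CC[N:1]1[CH2:9][C:5](C)(C)[N:4](C(F)(F)F)[O:6]1`. As drawn, from left to right, this step is a 1,3-dipolar cycloaddition of a nitrone to an imine. This way round is one of two ways in which these two partners could add; calculation alone does not settle which way such partners take in an experiment. Two bonds form: C9-C5 joins the methylene carbon of the nitrone to the imine carbon, and O6-N4 joins the nitrone oxygen to the imine nitrogen. C9-N1 drops to a single bond. C5-N4 drops to a single bond. Both formal charges are gone in the product `CC[N:1]1[CH2:9][C:5](C)(C)[N:4](C(F)(F)F)[O:6]1`, a five-membered ring in which O6 stands between N1 and N4. The transition state is exo, and at this saddle point the reacting atoms form a ring of five atoms. Barriers are heights above the separated molecules; all barriers rest on electronic energies from B3LYP-D3(BJ)/def2-SVP; a solvent model enters by single points alone, on the geometries optimised in the gas phase. This step's barrier stands at 15.3 kcal/mol in the gas phase and at 16.0 kcal/mol in a conductor-like polarizable continuum model of acetonitrile; the shift with the change of medium is +0.7 kcal/mol. In the class as counted, 63 steps, the barrier shifts by a median of +3.7 kcal/mol, in eight of ten steps by +2.4 kcal/mol to +4.8 kcal/mol; this step, itself not counted, lies below that span; this step carries the note above, and most steps with such a note were left out of such counts. If a further step of this class is in question, to get the barrier in the conductor-like model of acetonitrile, add 3.7 kcal/mol to the one in the gas phase, the margin being 1.3 kcal/mol (so far does the span reach from its median); the margin takes up the spread of the shift: how near a continuum model comes to a real solvent is another matter. Taking this step as the case, 15.3 kcal/mol plus 3.7 kcal/mol is 19.0 kcal/mol, while the conductor-like model of acetonitrile gives 16.0 kcal/mol; the two lie 3.0 kcal/mol apart, outside the margin; without the 3.7 kcal/mol of the rule the gap is 0.7 kcal/mol, the smaller of the two: here the 3.7 kcal/mol takes the estimate further off.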